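`COC(=O)[N-:5][N+:2](C)=[CH2:1].CCOC[C:7]#[CH:8]`

The task: trace the step below from its structures along its path, and state where the transition state lies, how high the barrier is, and how far the bond changes have come at that point.

In the first partner, C1 is a methylene end, double-bonded to N2. N2 carries a methyl group and a formal positive charge, and its neighbour N5 carries a formal negative charge and a methoxycarbonyl group. In the second partner, C7 and C8 are the two carbons of a triple bond: C8 is the terminal carbon and bears one hydrogen, and C7 bears an ethoxymethyl group. The reaction as drawn is `COC(=O)[N-:5][N+:2](C)=[CH2:1].CCOC[C:7]#[CH:8]>>CCOC[C:7]1=[CH:8][N:5](C(=O)OC)[N:2](C)[CH2:1]1`.

As drawn, from left to right, this step is a 1,3-dipolar cycloaddition of an azomethine imine to an alkyne.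

Two bonds form. C1-C7 joins the methylene end to the carbon that bears the ethoxymethyl group, and N5-C8 joins the negatively charged nitrogen to the terminal carbon. C1 and N5 are thus the two ends of the chain of three atoms C1, N2, N5, and C7 and C8 each take one new bond. C1-N2 drops to a single bond, and C7-C8 is drawn as a double bond on the product side. The drawn product holds a five-membered ring of three carbon atoms and two nitrogen atoms, and it carries no formal charges. N2 keeps its methyl group, N5 its methoxycarbonyl group, and C7 its ethoxymethyl group.

Two conventions apply from here on. Energies are given in electronic energy at B3LYP-D3(BJ)/def2-SVP in the gas phase and a barrier is counted from the complex of the two partners, unless something else is named. The charges are IAO charges and the bond orders are of Wiberg's kind, in the IAO basis.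

The atoms to watch are C1 and C7 on one side, N5 and C8 on the other. 3% into the stretch of the path in which the bonds change, the electronic energy at B3LYP-D3(BJ)/def2-SVP in the gas phase stands at 3.7 kcal/mol above the complex of the two partners; C1-C7 is 2.74 Å long (bond order 0.06), N5-C8 is 2.52 Å long (0.08).

Where does the transition state lie? The transition state comes at 35% of the stretch of the path in which the bonds change.

How high is the barrier? The calculation gives a barrier that comes to 8.3 kcal/mol above the complex of the two partners, in electronic energy at B3LYP-D3(BJ)/def2-SVP in the gas phase. Next to it stands a barrier that comes to 11.7 kcal/mol above the complex of the two partners, in electronic energy at ωB97M-V/def2-TZVP//B3LYP-D3(BJ)/def2-SVP in the gas phase.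

How far have the bond changes come at the transition state? Judged by how far the bond changes have come at the transition state, 25% on average (under 40% early, over 60% late), the transition state is early; the per cent of the stretch says where it lies on the way, which is another measure. The path runs in one stage.

Now look once more at C1-C7 and N5-C8, the two new bonds of the ring. 75% into the stretch of the path in which the bonds change, the electronic energy at B3LYP-D3(BJ)/def2-SVP in the gas phase stands at 19.0 kcal/mol below the complex of the two partners; C1-C7 is 1.72 Å long (bond order 0.84), N5-C8 is 1.83 Å long (0.75). The path goes on beyond the point at 75% of that stretch: the energy there is still 42.2 kcal/mol above the minimum at the product end of the path. The step as a whole carries a -61.2 kcal/mol reaction energy between the minima at the two ends of the path, in electronic energy at B3LYP-D3(BJ)/def2-SVP in the gas phase.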